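What does the drawing tell, and what does it leave open? `FC(F)(F)c1cccc[c:5]1[N+:6]#[C-:4]` is a benzene ring with two neighbouring substituents. On ring carbon C5 sits N6, which carries a formal positive charge and is triply bonded to C4, which carries a formal negative charge. On the ring carbon next to C5 sits the trifluoromethyl group. In `FC(F)(F)c1cccc[c:5]1[C:4]#[N:6]` the ring and the trifluoromethyl group appear unchanged, but now C4 sits on C5, and N6 is the terminal atom, triply bonded to C4, with no formal charge on either. The step drawn here, read from left to right, is a rearrangement of an isocyanide to a nitrile.

Comparing the two drawings, C5-C4 forms and C5-N6 breaks, so the ring carbon exchanges one partner for the other, while C4 and N6 stay joined in both. What the drawings cannot say has to be asked. How high does the path go? Where on the path does the transition state lie? Do the bonds change together or one after the other? And what energy separates the two ends?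

Each of these needs a number, and a number needs a stated basis. The level is B3LYP-D3(BJ)/def2-SVP in the gas phase and the energies are given in electronic energy, unless something else is named; a barrier is counted from the minimum at the reactant end of the path. By bond order is meant the Wiberg bond order in the IAO basis.

With those terms fixed, the atoms to look at are C5, C4 and N6: the distance from C5 to each of the other two, and the bond order of each pair. At 24% of the stretch of the path in which the bonds change the electronic energy at B3LYP-D3(BJ)/def2-SVP in the gas phase is 30.7 kcal/mol above the minimum at the reactant end of the path, with C5-C4 at 2.04 Å (bond order 0.18), C5-N6 at 1.48 Å (0.88).

One point says where the atoms stand there and what the energy is there. A sceptic asks next for the top of the path. How high is it? The calculation finds a 42.8 kcal/mol barrier in electronic energy above the minimum at the reactant end of the path at B3LYP-D3(BJ)/def2-SVP in the gas phase. What does a second level give for the same climb? The second calculation arrives at a 37.9 kcal/mol barrier in electronic energy above the minimum at the reactant end of the path at ωB97M-V/def2-TZVP//B3LYP-D3(BJ)/def2-SVP in the gas phase.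

A height leaves the place of the maximum open. Where along the stretch of bond change does it stand? The transition state comes at 62% of the stretch of the path in which the bonds change. And how does it look when measured by the bonds themselves? Judged by how far the bond changes have come, the transition state is central.

That leaves the question about the two bonds. Where on the path does each one reach its midpoint? C5-C4 reaches half of its change at 53% of the stretch of the path in which the bonds change, and C5-N6 reaches half of its change at 57% of that stretch. Along the path the bonds change in one stage.

The last check lies beyond the transition state. What do C5-C4 and C5-N6 look like there? Again the lengths and bond orders are the things to look at, this time close to the end of the stretch. At 99% of the stretch of the path in which the bonds change the electronic energy at B3LYP-D3(BJ)/def2-SVP in the gas phase is 20.7 kcal/mol above the minimum at the reactant end of the path, with C5-C4 at 1.48 Å (bond order 1.00), C5-N6 at 2.21 Å (0.05). At 99% of that stretch the path is not yet at its end: the energy there lies 39.6 kcal/mol above the minimum at the product end of the path. The calculation gives a reaction energy of -18.9 kcal/mol in electronic energy between the minima at the two ends of the path at B3LYP-D3(BJ)/def2-SVP in the gas phase.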